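How far along its path does the saddle point of the step `C=C/[CH:9]=[N+:6](/C)[O-:1].C[C:8](C(F)(F)F)=[O:3]>>C=C[C@@H:9]1[N:6](C)[O:1][C@@:8](C)(C(F)(F)F)[O:3]1` lie, and where does that stand among the steps of its class?

On the left-hand partner, `C=C/[CH:9]=[N+:6](/C)[O-:1]`, the reacting carbon C9 carries one hydrogen and a vinyl group, and a double bond joins it to N6. N6 bears a methyl group and a formal positive charge. Its remaining neighbour is O1, the oxygen with the formal negative charge, and O1 carries nothing else. The atoms C9, N6 and O1 thus make a chain of three, with the vinyl group on its carbon end. On the right-hand partner, `C[C:8](C(F)(F)F)=[O:3]`, C8 is a carbonyl carbon that carries a methyl group and a trifluoromethyl group, and O3 is its carbonyl oxygen. The product is `C=C[C@@H:9]1[N:6](C)[O:1][C@@:8](C)(C(F)(F)F)[O:3]1`.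

As drawn, from left to right, this step is a 1,3-dipolar cycloaddition of a nitrone to a carbonyl group.

Two bonds form in this step. C9-O3 joins the carbon end of the chain to the carbonyl oxygen, and O1-C8 joins the oxygen end of the chain to the carbonyl carbon. C9-N6 drops to a single bond, and O3-C8 drops to a single bond. N6 and O1 carry no formal charge in the product, where N6 is bonded to C9, O1 and its methyl group. The ring of the product runs from C9 through N6, O1, C8 and O3 and back to C9. The groups on the reacting atoms all stay in place: C9 keeps its hydrogen and its vinyl group, N6 keeps its methyl group, and C8 keeps its methyl and trifluoromethyl groups. The carbon-carbon double bond of the vinyl group stands as drawn on both sides of the reaction. C9 and C8 are stereocentres in the product, each with four different neighbours, and the product is drawn with both configurations defined. At the saddle point the reacting atoms form a ring of five atoms, in the exo shape: the methyl group on C8 points away from N6.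

How far a bond has come means the share that it has made of its change in Wiberg bond order between the path's two ends; energies are electronic, at B3LYP-D3(BJ)/def2-SVP, in the gas phase, counted from the complex of the two partners. 16.1 kcal/mol up to the saddle point, -0.4 kcal/mol from end to end of the path. The saddle point has C9-O3 at 2.00 Å (bond order 0.34) and O1-C8 at 1.70 Å (bond order 0.60). On the mean the two forming bonds have come 50% of their way at the saddle point; the 35 steps of its class computed alike show a median of 47%, eight of ten between 44% and 49%: this step lies at the upper edge of that span, within a point of its end. Cut in two at their median reaction energy, -6.6 kcal/mol, these steps stand so: the more downhill half has its saddle points at a median of 46%, the other half at 47%: within a point of each other: in this class the two halves do not part; this step is of the less downhill half. Beside two other classes computed alike, from the most downhill on, each with its median reaction energy and the median of how far the bonds have come at its saddle points: a 1,3-dipolar cycloaddition of an azomethine imine to an alkyne, 58 steps: -58.4 kcal/mol, 24%; a 1,3-shift of boron from carbon to oxygen in an alpha-boryl ketone, 65 steps: -15.1 kcal/mol, 51%; this step's class, 35 steps: -6.6 kcal/mol, 47%. A next step of this step's class has 3 points to allow for around the class's median: eight of ten or more of its steps keep within that. B3LYP-D3(BJ)/def2-SVP puts this step's reaction energy too high: on the same geometries ωB97M-V/def2-TZVP gives -9.4 kcal/mol. At ωB97M-V/def2-TZVP the median reaction energy for this step's class would be about -14 kcal/mol in place of -6.6 kcal/mol.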